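On the board stands `C[C:3](=[O:7])[C@:8]([O-:2])([OH:6])[CH:9]1OCCO1>>C[C@:3]([O-:7])([C:8](=[O:2])[OH:6])[CH:9]1OCCO1`, and the forecaster reasoned that the alkoxide oxygen on C8 would do the pushing.

The step drawn here, read from left to right, is a 1,2-shift of a carbon group in the hydroxide adduct of an aliphatic 1,2-diketone, the migration step of the benzilic acid rearrangement.

Let us read the left side slowly. C8 carries O2, the hydroxyl O6, the acetyl carbon C3 and the ring carbon C9. C9 belongs to a five-membered ring and has two ring oxygens on it. C3 carries a methyl group and the double bond to O7. On the right side, C9 sits on C3, O7 is the alkoxide oxygen and C8 is a carboxylic acid carbon. So C9-C3 forms and C8-C9 breaks in the same step, while C3-O7 drops to a single bond and O2-C8 rises to a double bond.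

The forecaster reasoned that O2 would drive electrons into C8-C9 as it collapsed to a carbonyl. It pictured C9 sliding over to C3 as the carbonyl at C3 opened. The forecaster argued that both ring oxygens would donate into C9 on the way, and that this would lower the barrier relative to a plain alkyl migrant, a premise that is probably mistaken, since the migrating carbon in such an anionic shift tends to be carbanion-like rather than cation-like. It judged that the push from the alkoxide would be strong, and that the ordinary ketone at C3 would be electrophilic enough. The forecaster thought a carboxylic acid beside a tertiary alkoxide would be a comfortable resting point, and that this driving force would pull the transition state toward the reactant side. From these arguments the forecaster inferred a figure for the barrier. It expected C9 to bridge C8 and C3 at the transition state. The forecaster expected C8-C9 to be only moderately stretched there, and it expected C9-C3 to be still longer. It concluded that the transition state would be early.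

Now we turn to the calculation and walk along the path. The path has a single stage, and the transition state has a single imaginary frequency of 251i cm-1. What moves in that mode? C8-C9 makes up 72% of the stretching of the two forming and breaking bonds in the imaginary mode, and C9-C3 makes up 28% of the stretching of the two forming and breaking bonds in the imaginary mode.

Let us take the bond that breaks and look at its distances. The calculation has C8-C9 at 1.56 Å at the reactant end of the path and C8-C9 at 2.18 Å at the transition state. The forecast of 1.87 Å for C8-C9 was 0.31 Å too short.

Across the board we go to the bond that forms, and the optimised structure has C9-C3 at 2.29 Å. The forecast of 2.08 Å for C9-C3 was 0.21 Å too short. The new bond ends up as C9-C3 at 1.57 Å at the product end of the path.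

We leave distances and turn to the electrons. The charges are IAO charges and the bond orders are of Wiberg's kind, in the IAO basis, at B3LYP-D3(BJ)/ma-def2-SVP (with p functions on hydrogen). The two carbon-carbon contacts show C8-C9 with a bond order of 0.31 at the transition state and C9-C3 with a bond order of 0.24. Among the carbon-oxygen bonds we find O2-C8 with a bond order of 1.45, C3-O7 with a bond order of 1.48 and C8-O6 with a bond order of 0.96. Measured against the two ends of the path, C8-C9 has covered 66% of the way to its product bond order, and C9-C3 has covered 27% of the way to its product bond order. The two forming and breaking bonds have made 46% of their change in bond order on average. C8-C9 is further along than C9-C3 at the transition state. As for the place of the transition state along the path, the blind forecast that the transition state would be early does not hold: the transition state is central.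

We can also follow the charge on each of the three carbons. The carboxyl carbon shows a charge of 0.35 e on C8 at the reactant end of the path and a charge of 0.42 e on C8 at the transition state. The ring carbon shows a charge of 0.23 e on C9 at the reactant end of the path and a charge of 0.14 e on C9 at the transition state. The acetyl carbon shows a charge of 0.36 e on C3 at the reactant end of the path and a charge of 0.28 e on C3 at the transition state.

That leaves the energies, so we fix the convention. Unless something else is named, an energy here is a free energy (low modes after Grimme, 1 M) at ωB97M-V/def2-TZVP on geometries from B3LYP-D3(BJ)/ma-def2-SVP (with p functions on hydrogen) in a conductor-like polarizable continuum model of water, and a barrier is counted from the minimum at the reactant end of the path; the geometries were optimised in that medium too. Across the whole step the calculation arrives at a reaction energy of -6.1 kcal/mol in free energy (low modes after Grimme, 1 M) between the minima at the two ends of the path at ωB97M-V/def2-TZVP//B3LYP-D3(BJ)/ma-def2-SVP (with p functions on hydrogen) in a conductor-like polarizable continuum model of water. For the climb itself it gives a barrier of 23.2 kcal/mol in free energy (low modes after Grimme, 1 M) above the minimum at the reactant end of the path at ωB97M-V/def2-TZVP//B3LYP-D3(BJ)/ma-def2-SVP (with p functions on hydrogen) in a conductor-like polarizable continuum model of water. The blind forecast of 11.0 kcal/mol for the barrier in free energy (low modes after Grimme, 1 M) above the minimum at the reactant end of the path at ωB97M-V/def2-TZVP//B3LYP-D3(BJ)/ma-def2-SVP (with p functions on hydrogen) in a conductor-like polarizable continuum model of water was 12.2 kcal/mol too low.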